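The bonds to be made and broken are read off `COC[C:8](C1CCC1)=[O+:7][BH3-:3]>>COC[C@@H:8](C1CCC1)[O:7][BH2:3]`. H3-C8 forms. B3-H3 breaks, and the hydrogen H3 passes from boron to the carbonyl carbon within one molecule. In the same step, C8-O7 drops to a single bond. The reactant is the Lewis adduct of borane and a ketone. Its carbonyl oxygen O7 is bonded to the boron atom B3 and carries a formal positive charge, while B3 carries a formal negative charge and has four bonds, three to hydrogen, H3 among them, and one to O7. The carbonyl carbon C8 has three neighbours: O7, a cyclobutyl group and a methoxymethyl group. The cyclobutyl group is a ring of four carbon atoms. The methoxymethyl group is attached through its methylene carbon, and its ether oxygen bears a methyl group. The product is an alkoxyborane with no formal charges. Its new bond gives C8 a fourth neighbour, H3, and makes C8 a stereocentre, drawn in one configuration. O7 now links C8 and B3 through single bonds, and B3 has three bonds, two to hydrogen and one to O7. This reaction's class has a card (a summary in numbers, counted over reactions of one class), which rests on 33 reactions of our own computing; each is, as drawn, a hydride shift from boron to carbon in the Lewis adduct of a borane and a carbonyl compound; all of them start from the adduct of an aldehyde whose formyl group stands on a saturated carbon or an aromatic ring, or a ketone, and borane or dimethylborane, and have their barrier counted from that adduct, not from the free reactants. The setting: electronic energy, ωB97M-V/def2-TZVP//B3LYP-D3(BJ)/def2-SVP, the gas phase; a barrier is measured from the minimum at the reactant end of the path. With 13.2 kcal/mol as their median, eight of ten of the card's barriers fall between 10.3 kcal/mol and 14.2 kcal/mol. Tried on its own members, each left out in turn, the median of the others misses the calculated barrier by 1.3 kcal/mol on the mean; 82% of these estimates lie within two kcal/mol. Left out in its turn, this reaction is given 13.3 kcal/mol. This reaction's calculated barrier is 10.6 kcal/mol. Held against the range that eight in ten of the card's barriers fill, this barrier lies inside it. At 2.7 kcal/mol too high, the estimate's miss is larger than the card's mean error of 1.3 kcal/mol. At the saddle point, H3-C8 measures 1.92 Å to 2.11 Å in eight of ten of the card's reactions, 1.98 Å by the card's estimate and 2.18 Å in the calculation; B3-H3 measures 1.24 Å to 1.26 Å in eight of ten of the card's reactions, 1.25 Å by the card's estimate and 1.23 Å in the calculation.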